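I start with what is drawn. The reaction is `COC(OC)[C:4]1=[CH:3][C@H:1](C)[S:9](=O)(=O)[CH2:6]1>>COC(OC)[C:4](/[CH:3]=[CH:1]\C)=[CH2:6].O=[S:9]=O`. C1 carries a methyl group and is bonded to S9. C4 carries the dimethoxymethyl group and is double-bonded to C3. C6 is a bare methylene between C4 and S9. S9 carries two oxygens and closes a five-membered ring. As drawn, from left to right, this step is a cheletropic loss of sulfur dioxide from a 3-sulfolene to a diene.

I list the changes next. C1-S9 and C6-S9 break. C1-C3 rises to a double bond. C4-C6 rises to a double bond. C3-C4 drops to a single bond. I commit to that list.

Now the blind forecast. The forecaster reasoned that C1-S9 and C6-S9 would break in one concerted event. The forecaster argued that both carbon-sulfur bonds would have to be largely broken at the transition state. The forecaster expected the methyl group on C1 to lower the barrier somewhat. It judged that the dimethoxymethyl group on C4 should have little effect on the barrier. The forecaster judged the reaction to be uphill in electronic energy, since two carbon-sulfur bonds would be traded for one extra carbon-carbon pi bond plus free sulfur dioxide.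

Before any number, I fix the convention. Unless something else is named, an energy here is an electronic energy at ωB97M-V/def2-TZVP on geometries from B3LYP-D3(BJ)/def2-SVP in the gas phase, and a barrier is counted from the reactant at its lowest located minimum. For the climb to the saddle point, the calculation gives a 39.2 kcal/mol barrier in electronic energy above the reactant at its lowest located minimum at ωB97M-V/def2-TZVP//B3LYP-D3(BJ)/def2-SVP in the gas phase. Concerning the barrier, the blind forecast of 33.0 kcal/mol for the barrier in electronic energy above the reactant at its lowest located minimum at ωB97M-V/def2-TZVP//B3LYP-D3(BJ)/def2-SVP in the gas phase came out 6.2 kcal/mol too low.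

I keep the same saddle point and change the kind of energy. Zero-point energy comes first, with a 37.0 kcal/mol barrier in electronic energy with zero-point energy above the reactant at its lowest located minimum at ωB97M-V/def2-TZVP//B3LYP-D3(BJ)/def2-SVP in the gas phase. The enthalpy of activation is the enthalpy difference between the saddle point and the reactant: electronic energy plus zero-point energy, thermal energy of motion and the pressure-volume term. For that kind I have a 37.5 kcal/mol barrier in enthalpy above the reactant at its lowest located minimum at ωB97M-V/def2-TZVP//B3LYP-D3(BJ)/def2-SVP in the gas phase. Free energy comes next, with a 36.2 kcal/mol barrier in free energy (harmonic, 1 atm) above the reactant at its lowest located minimum at ωB97M-V/def2-TZVP//B3LYP-D3(BJ)/def2-SVP in the gas phase. Grimme's treatment of the low modes gives a 36.3 kcal/mol barrier in free energy (low modes after Grimme, 1 atm) above the reactant at its lowest located minimum at ωB97M-V/def2-TZVP//B3LYP-D3(BJ)/def2-SVP in the gas phase. The molar standard state gives a 36.2 kcal/mol barrier in free energy (harmonic, 1 M) above the reactant at its lowest located minimum at ωB97M-V/def2-TZVP//B3LYP-D3(BJ)/def2-SVP in the gas phase. With both changes I get a 36.3 kcal/mol barrier in free energy (low modes after Grimme, 1 M) above the reactant at its lowest located minimum at ωB97M-V/def2-TZVP//B3LYP-D3(BJ)/def2-SVP in the gas phase.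

Now I hold the structures and change the level. Keeping the structures of the saddle point and of the minima on both sides as B3LYP-D3(BJ)/def2-SVP gave them, the barrier in electronic energy above the reactant at its lowest located minimum in the gas phase is 23.3 kcal/mol at B3LYP-D3(BJ)/def2-SVP, 26.4 kcal/mol at B3LYP/6-31G(d), 26.4 kcal/mol at B3LYP-D3(BJ)/6-31G(d) and 39.2 kcal/mol at ωB97M-V/def2-TZVP. I look at the shifts from the geometry's own level. On that comparison, going from B3LYP-D3(BJ)/def2-SVP to B3LYP/6-31G(d)//B3LYP-D3(BJ)/def2-SVP, in electronic energy in the gas phase, raises the barrier, counted from the reactant at its lowest located minimum, by 3.1 kcal/mol. Next, going from B3LYP-D3(BJ)/def2-SVP to B3LYP-D3(BJ)/6-31G(d)//B3LYP-D3(BJ)/def2-SVP, in electronic energy in the gas phase, raises the barrier, counted from the reactant at its lowest located minimum, by 3.1 kcal/mol.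

That leaves where the step leads. I note a reaction energy in electronic energy between the minima at the two ends of the path at B3LYP-D3(BJ)/def2-SVP in the gas phase that comes to 3.9 kcal/mol. I also have a reaction energy in electronic energy between the minima at the two ends of the path at ωB97M-V/def2-TZVP//B3LYP-D3(BJ)/def2-SVP in the gas phase that comes to 17.0 kcal/mol. Last comes a reaction energy in electronic energy between the separate, relaxed molecules of the two sides at ωB97M-V/def2-TZVP//B3LYP-D3(BJ)/def2-SVP in the gas phase that comes to 23.1 kcal/mol. As for the energy of reaction, the blind forecast of 12.0 kcal/mol for the reaction energy in electronic energy between the separate, relaxed molecules of the two sides at ωB97M-V/def2-TZVP//B3LYP-D3(BJ)/def2-SVP in the gas phase came out 11.1 kcal/mol too low.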